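`N#C[C:2]1=[CH:6][CH:1]=[CH:4]C1.O=[N+]([O-])[C:9]#[C:5]C(F)(F)F>>N#C[C@:2]12C[C@H:4]([CH:1]=[CH:6]1)[C:9]([N+](=O)[O-])=[C:5]2C(F)(F)F`

`Cl[C:2]1=[CH:6][CH:1]=[CH:4]C1.O=[N+]([O-])[C:9]#[C:5]C(F)(F)F>>O=[N+]([O-])[C:9]1=[C:5](C(F)(F)F)[C@:2]2(Cl)C[C@H:4]1[CH:1]=[CH:6]2`

One class holds both reactions shown: taken from left to right as drawn, either one is a Diels-Alder reaction with an alkyne as the dienophile.

Same in both: the alkyne on the left-hand side, with the triple bond C5-C9, the trifluoromethyl group on C5 and the nitro group on C9. The cyano member and the chloro member each pair it with a five-membered carbon ring that has the double bonds C2-C6 and C1-C4 and a methylene carbon linking C2 and C4. So each left-hand side holds two molecules, and each right-hand side holds one.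

That product has two new bonds, C2-C5 and C4-C9. They close a six-membered ring of C2, C6, C1, C4, C9 and C5, and the methylene carbon now forms a bridge between C2 and C4. No pair of atoms loses its connection outright; what goes is multiple bonding. C2-C6 drops to a single bond, and C1-C4 drops to a single bond. C6-C1 rises to a double bond. C5-C9, triple on the left-hand side, is a double bond on the right-hand side.

The one group that is changed sits on C2: the cyano group in the cyano member, a chlorine atom in the chloro member. On the left-hand side, its carbon C2 is an end of the diene unit. On the right-hand side, that same C2 carries the new bond to C5. So on both sides the group stands directly on an atom whose bonds change.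

Reactants and products keep the structures optimised at B3LYP-D3(BJ)/def2-SVP, where their harmonic frequencies are computed as well; only the kind of energy changes; level and medium stay B3LYP-D3(BJ)/def2-SVP and the gas phase; for both members the reaction energy is taken between the separate, relaxed molecules of the two sides, right-hand side less left-hand side; a difference of 1.0 kcal/mol or less is too close to call; above that, the lower reaction energy is the more negative or less positive one; the zero-point-corrected energy of a molecule is its electronic energy together with what its harmonic vibrations hold at absolute zero.

Taken in electronic energy, the reaction energy is -48.3 kcal/mol in the cyano member's case and -54.8 kcal/mol in the chloro member's; the two differ by 6.5 kcal/mol, with the chloro member the lower.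

The cyano member has a reaction energy of -44.2 kcal/mol in the zero-point-corrected energy, the chloro member one of -50.6 kcal/mol: a difference of 6.4 kcal/mol, and the chloro member lies lower.

Run the chloro member's reaction forwards and the cyano member's backwards, on paper: the energy of that exchange is the chloro member's reaction energy less the cyano member's.

The shifts from electronic energy to the zero-point-corrected energy are +4.1 kcal/mol (the cyano member) and +4.2 kcal/mol (the chloro member): the difference goes from -6.5 kcal/mol to -6.4 kcal/mol, a change of 0.1 kcal/mol.

From 157 reactions of this class 112 pairs were formed and counted: the median sizes are 4.7 kcal/mol for the shift of a reaction energy and 0.2 kcal/mol for the change of a difference; in eight pairs out of ten the change stays at 0.4 kcal/mol or less; a lower member can be named in electronic energy in 92 pairs: in the zero-point-corrected energy the same member is lower in 90, the other in none, and the call is too close in 2; the pairs counted for the class include this pair.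

Looking ahead to the next pair of this class, no correction is applied: the difference in electronic energy is taken over in the zero-point-corrected energy, and eight times out of ten that misses by 0.4 kcal/mol or less; in 90 of the 92 ranked pairs the lower member stays the same; a difference changes by 0.2 kcal/mol in the median, a reaction energy on its own shifts by 4.7 kcal/mol: at least twice as much; the accuracy of the harmonic treatment is not what these counts test.

This pair: a change of 0.1 kcal/mol in the difference, within the 0.4 kcal/mol that covers eight pairs in ten; and the chloro member keeps the lower reaction energy from electronic energy to the zero-point-corrected energy.

How often such an estimate holds was counted on some computed cases of the class; for further cases it may hold less often.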